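The reaction as drawn, `Clc1ccc([C:9]2=[CH:3][C@H:5]3[CH:7]=[CH:11][C@@H:4]2[CH2:10][CH2:2]3)cc1>>Clc1ccc(-[c:9]2[cH:3][cH:5][cH:7][cH:11][cH:4]2)cc1.[CH2:10]=[CH2:2]`, carries a para-chlorophenyl group on C9, and C9 is bonded directly to the bridgehead carbon C4. The step drawn here, read from left to right, is a retro-Diels-Alder loss of an alkene from a bicyclooctadiene to an arene. The reactant `Clc1ccc([C:9]2=[CH:3][C@H:5]3[CH:7]=[CH:11][C@@H:4]2[CH2:10][CH2:2]3)cc1` has two bridgehead carbons, C4 and C5, each bearing one hydrogen, and three two-carbon bridges run between them. One bridge consists of C9 and C3, joined by a double bond; C9 bears the aryl group and C3 bears one hydrogen, with C3 attached to C5. A second bridge consists of C7 and C11, also joined by a double bond, with one hydrogen on each; C7 is attached to C5 and C11 to C4. The third bridge is saturated: its two methylene carbons are C10, attached to C4, and C2, attached to C5. The aryl group is the only substituent on this bicyclic skeleton, and the chlorine stands para to the carbon of that aryl ring bonded to C9. Two bonds break, C5-C2 and C4-C10, and both belong to the saturated bridge. Its two methylene carbons leave as ethene, `[CH2:10]=[CH2:2]`, in which C10-C2 rises to a double bond. The carbons C9, C3, C5, C7, C11 and C4 stay joined as the new benzene ring of `Clc1ccc(-[c:9]2[cH:3][cH:5][cH:7][cH:11][cH:4]2)cc1`. C5-C3, C5-C7, C9-C4 and C4-C11 gain double-bond character, while C3-C9 and C11-C7, double as drawn in the reactant, become bonds of that ring, drawn alike with the other four. C9 now joins the two benzene rings. Barriers from the reactant at its lowest located minimum, in electronic energy, in the gas phase, on geometries optimised at B3LYP-D3(BJ)/def2-SVP. The barrier of this step: 30.6 kcal/mol at B3LYP/def2-SVP; 29.4 kcal/mol at B3LYP-D3(BJ)/def2-SVP; the move, -1.2 kcal/mol. In its class, 112 steps computed alike, the same change comes to -1.1 kcal/mol in the median and to between -1.5 kcal/mol and -0.8 kcal/mol in eight of ten: this step lies inside that span. In eight of ten or more of these steps the class's median, added to the barrier at B3LYP/def2-SVP, gave the barrier at B3LYP-D3(BJ)/def2-SVP to within 0.4 kcal/mol: on a next step of the class computed alike allow for that much. For this step too the sum came within the allowance: 29.5 kcal/mol, 0.1 kcal/mol from its barrier at B3LYP-D3(BJ)/def2-SVP; taken as it is, the barrier at B3LYP/def2-SVP misses that at B3LYP-D3(BJ)/def2-SVP by 1.2 kcal/mol; this step is itself among the 112 steps counted.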